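The bonds to be made in `O[C:9](O)=[O:1].N/[N:4]=[CH:3]/N>>N[N:4]1[C:9](O)(O)[O:1][CH:3]1N` are C9-N4 and O1-C3. In this step, as in every member of its class, a carbon-nitrogen bond forms, a carbon-oxygen bond forms, a carbon-nitrogen double bond becomes a single bond and a carbon-oxygen double bond becomes a single bond; the members are steps that start from two molecules, all from a public data set and recomputed here. Of a structure only the changing bonds, and which of them have an atom in common, decide on membership; 9 non-hydrogen atoms is the largest member's size.

One molecule is carbonic acid, whose central carbon, C9, carries the double-bonded oxygen O1 and two hydroxyl groups. Its partner contains a carbon-nitrogen double bond between C3 and N4. C3 bears an amino group and one hydrogen, and N4 bears an amino group through a nitrogen-nitrogen single bond. The two molecules are joined at two sites: C9 of carbonic acid gains N4 as a neighbour, and O1 gains C3 as a neighbour. C9-O1 drops to a single bond, and C3-N4 drops to a single bond. At the saddle point the reacting atoms C9, O1, C3 and N4 form a ring of four atoms. What is new in the product is a four-membered ring made of single bonds. In it, C9 carries O1, N4 and the two hydroxyl oxygens, while C3 carries O1, N4, its amino group and its hydrogen.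

The geometries come from B3LYP-D3(BJ)/def2-SVP; the barriers, electronic energies in the gas phase, count from the separated molecules. Between B3LYP/def2-SVP and B3LYP-D3(BJ)/def2-SVP this step's barrier moves by -5.4 kcal/mol: from 41.8 kcal/mol to 36.4 kcal/mol. Its class, 88 steps computed alike, has a median of -4.7 kcal/mol for that change, with eight of ten from -5.9 kcal/mol to -3.9 kcal/mol: this step lies inside that span. In eight of ten or more of these steps the class's median, added to the barrier at B3LYP/def2-SVP, gave the barrier at B3LYP-D3(BJ)/def2-SVP to within 1.2 kcal/mol: on a next step of the class computed alike allow for that much. For this step the sum of 41.8 kcal/mol and the median is 37.1 kcal/mol; the barrier at B3LYP-D3(BJ)/def2-SVP is 36.4 kcal/mol, 0.7 kcal/mol away, within the allowance; without the median the distance is 5.4 kcal/mol. This step belongs to the 88 steps counted.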